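Start with what the forecaster could see, and what it could not. It saw the structures, the bonds that change, the level and the medium. It saw no number from the calculation. You get the same drawing: `COc1ccc([CH2:9][C:8](=[O:5])[N-:7][Br:1])cc1>>COc1ccc([CH2:9][N:7]=[C:8]=[O:5])cc1.[Br-:1]`. The step drawn here, read from left to right, is a Hofmann rearrangement of an N-haloamide anion to an isocyanate and a halide ion.

Read the left side along the chain, as you would at the board. A benzene ring carries a methoxy group and, para to it, the methylene carbon C9. C9 is joined to the carbonyl carbon C8. C8 carries the oxygen O5 and the nitrogen N7. N7 bears the formal negative charge and the bromine Br1.

Now read the right side. The chain runs from C9 to N7, on to C8 and then to O5, and the bromine stands alone as bromide. The ring and its methoxy group are drawn alike on both sides. What has to change? One bond forms, C9-N7. Two bonds break, C9-C8 and N7-Br1. In the drawing, C8-N7 rises to a double bond.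

What can you reason from that alone? The forecaster reasoned that C9 would be a good migrating group. It reasoned that the para-methoxyphenyl ring would stabilise a partial positive charge on C9. It argued that the negative charge on nitrogen would assist the push on bromide. It assumed that the surrounding continuum would stabilise the departing bromide and lower the barrier. From these points the forecaster inferred a figure for the barrier.

The geometry came next. The forecaster pictured a bridged transition state with C9 shared between C8 and N7. It expected C9 to sit roughly midway between them. It expected the forming C9-N7 bond to stay somewhat longer than the breaking C9-C8 bond, since the migrating carbon would be only partly transferred. It reasoned that all the bond changes would stand partly advanced. The forecaster concluded that the transition state would be central.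

Now turn to the calculation, and fix the terms for its energies. Energies are given in electronic energy at PBE0-D3(BJ)/def2-TZVP//B3LYP-D3(BJ)/ma-def2-SVP (with p functions on hydrogen) in a conductor-like polarizable continuum model of water, unless something else is named, and a barrier is counted from the reactant at its lowest located minimum; the geometries were optimised in that medium too.

Begin with the two ends of the step. The overall balance is a reaction energy in electronic energy between the separate, relaxed molecules of the two sides at PBE0-D3(BJ)/def2-TZVP//B3LYP-D3(BJ)/ma-def2-SVP (with p functions on hydrogen) in a conductor-like polarizable continuum model of water that comes to -35.9 kcal/mol.

How high is the climb between them? The calculation gives a barrier of 16.0 kcal/mol in electronic energy above the reactant at its lowest located minimum at PBE0-D3(BJ)/def2-TZVP//B3LYP-D3(BJ)/ma-def2-SVP (with p functions on hydrogen) in a conductor-like polarizable continuum model of water. The blind forecast of 23.0 kcal/mol for the barrier in electronic energy above the reactant at its lowest located minimum at PBE0-D3(BJ)/def2-TZVP//B3LYP-D3(BJ)/ma-def2-SVP (with p functions on hydrogen) in a conductor-like polarizable continuum model of water lies 7.0 kcal/mol over the calculated value.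

Next, the atoms themselves. Take the bond that breaks at the carbonyl carbon. The optimised structures have C9-C8 at 1.55 Å at the reactant end of the path and C9-C8 at 1.78 Å at the transition state. The forecast of 1.95 Å for C9-C8 is 0.17 Å longer than the calculated value.

What about the bond that forms? The computed path has C9-N7 at 1.45 Å at the product end of the path and C9-N7 at 2.16 Å at the transition state. The forecast of 2.05 Å for C9-N7 is 0.11 Å shorter than the calculated value and counts as a hit.

That leaves the bond to bromine. You find N7-Br1 at 1.96 Å at the reactant end of the path and N7-Br1 at 2.56 Å at the transition state.

Lengths alone give you positions, so add the electrons. Bond orders are Wiberg bond orders in the IAO basis and charges are IAO charges, at B3LYP-D3(BJ)/ma-def2-SVP (with p functions on hydrogen).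

How much charge sits on the bromine? Here you read Br1 with a charge of -0.11 e at the reactant end of the path and Br1 with a charge of -0.70 e at the transition state.

And the bonds? The three that form or break show a bond order of 0.22 for C9-N7, a bond order of 0.54 for C9-C8 and a bond order of 0.32 for N7-Br1. The two around the carbonyl carbon show a bond order of 1.77 for C8-N7 and a bond order of 1.59 for C8-O5.

How far has each of the three come? C9-N7 has made 21% of its change in bond order; C9-C8 has made 41% of its change in bond order; N7-Br1 has made 65% of its change in bond order. On average the three forming and breaking bonds stand at 43% of their change in bond order. The blind forecast that the transition state would be central holds: this is a central transition state.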